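Drawn as `CC(C)(C)[SiH2:3][CH2:2]/[CH:8]=[CH:6]/C>>CC(C)(C)[SiH2:3][C@@H:6](C)[CH:8]=[CH2:2]`, the step makes a new bond Si3-C6 and breaks Si3-C2, which carries the silicon from one end of the three-carbon chain C2, C8, C6 to the other. The reactant is a neutral, open-chain silane. Its silicon, Si3, bears a tert-butyl group and two hydrogens, and its fourth bond goes to the methylene carbon C2. C2 is joined to C8, which bears one hydrogen and is doubly bonded to C6. C6 bears one hydrogen and a methyl group, and across the double bond the methyl group and C2 are drawn trans. In the product, C2-C8 rises to a double bond and C8-C6 drops to a single bond. C2 is now a terminal methylene end. C6 now bears the silicon, and it is a stereocentre, drawn in one configuration.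

As drawn, this reaction is a 1,3-silyl shift of an allylsilane; a card (a summary in numbers, counted over reactions of one class) of that class is counted over 33 such reactions that we have computed ourselves; these reactions all start from an (E)- or (Z)-3-substituted allylsilane with three hydrogens on silicon, an (E)-3-substituted allyldimethylsilane, or an (E)-crotylsilane with two hydrogens and an aryl or tert-butyl group on silicon. The setting: electronic energy, ωB97M-V/def2-TZVP//B3LYP-D3(BJ)/def2-SVP, the gas phase; a barrier is measured from the minimum at the reactant end of the path. From 45.4 kcal/mol to 49.9 kcal/mol run the middle eight tenths of the card's barriers; the median of all is 47.1 kcal/mol. As an estimate for a member left out, the median of the others has a mean absolute error of 1.8 kcal/mol; for 76% of the members it lies within two kcal/mol. For this reaction the estimate, the median of the other members, is 47.2 kcal/mol. For this reaction the calculation gives a barrier of 46.5 kcal/mol. This barrier lies inside the span in which eight of ten of the card's barriers lie. The estimate stands 0.7 kcal/mol too high, which is smaller than the 1.8 kcal/mol that the card errs by on the mean. At the saddle point, the card has Si3-C6 between 2.29 Å and 2.40 Å in eight of ten reactions and estimates 2.36 Å; calculated: 2.29 Å; the card has Si3-C2 between 2.33 Å and 2.49 Å in eight of ten reactions and estimates 2.38 Å; calculated: 2.37 Å.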